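`O[CH:9]=[CH2:3].C=[CH:4][NH:8]C`

Bonds to make and break: C4-C9, N8-C3 and N8-C4, read off `O[CH:9]=[CH2:3].C=[CH:4][NH:8]C>>C=[CH:4][CH:9](O)[CH2:3][NH:8]C`. A carbon-carbon bond forms, a carbon-nitrogen bond forms, a carbon-nitrogen bond breaks and a carbon-carbon double bond becomes a single bond: this pattern the step shares with the other members of its class, steps that start from two molecules, all from a public data set, all recomputed alike. The sorting looks at the changing bonds and at which of them share an atom, at nothing beyond in the molecules; the members hold up to 10 non-hydrogen atoms.

One molecule is vinyl alcohol. Its double bond joins C9, which carries the hydroxyl group and one hydrogen, to C3, a methylene end. The other is a vinyl amine with N8 on C4: N8 carries a methyl group and one hydrogen, and C4 carries one hydrogen and a double bond to a methylene end with no label. C4-C9 forms between the two carbons that bear the heteroatoms, N8-C3 forms between the nitrogen and the methylene end of the vinyl alcohol, and N8-C4 breaks. C9-C3 drops to a single bond. At the saddle point the reacting atoms C4, C9, C3 and N8 form a ring of four atoms. The product is an open chain: C9 now bears C4, the hydroxyl group, one hydrogen and C3; C3 now bears N8, and N8 bears the methyl group and its hydrogen; C4 is the inner carbon of a vinyl group on C9.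

The geometries come from B3LYP-D3(BJ)/def2-SVP; the barriers, electronic energies in the gas phase, count from the separated molecules. At B3LYP/def2-SVP this step's barrier is 67.2 kcal/mol, at B3LYP-D3(BJ)/def2-SVP 60.8 kcal/mol: a move by -6.4 kcal/mol. Eight of ten of the 217 steps of its class computed alike show a move between -9.3 kcal/mol and -5.9 kcal/mol, with a median of -7.1 kcal/mol: this step lies inside that span. The barrier at B3LYP/def2-SVP with the class's median added came within 2.2 kcal/mol of the barrier at B3LYP-D3(BJ)/def2-SVP in eight of ten or more of these steps: allow for as much on a next step of the class. This step's own barriers, 67.2 kcal/mol at B3LYP/def2-SVP and 60.8 kcal/mol at B3LYP-D3(BJ)/def2-SVP, differ by 6.4 kcal/mol; the class's median added gives a sum of 60.1 kcal/mol, 0.7 kcal/mol away: within the allowance. This step is itself among the 217 steps counted.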